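The trifluoromethyl member: `C/[N+:1]([CH2-:7])=[CH:6]/C.FC(F)(F)[CH:8]=[CH2:9]>>C[N:1]1[CH2:7][CH2:9][C@H:8](C(F)(F)F)[C@@H:6]1C`

The methyl member: `C/[N+:1]([CH2-:7])=[CH:6]/C.C[CH:8]=[CH2:9]>>C[N:1]1[CH2:7][CH2:9][C@H:8](C)[C@@H:6]1C`

Taken from left to right as drawn, the one reaction is a 1,3-dipolar cycloaddition of an azomethine ylide to an alkene and so is the other.

Same in both: the left-hand side has one azomethine ylide. N1 carries a methyl group, a formal positive charge, a double bond to C6 and a single bond to C7, the methylene end with the formal negative charge. C6 bears a methyl group. Beside the ylide stands an alkene with a double bond between C8 and C9, where C9 is a terminal methylene and C8 carries one substituent.

The right-hand side of each reaction is a single molecule, a saturated five-membered ring running N1, C7, C9, C8, C6 and back to N1. Two bonds form, C6-C8 and C7-C9. C6-N1 drops to a single bond, C8-C9 drops to a single bond, and the formal charges on N1 and C7 are gone. No pair of atoms bonded on the left comes apart on the right.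

The one change between the members is the group on C8: trifluoromethyl in the trifluoromethyl member, methyl in the methyl member. On the left it sits directly on C8, an alkene carbon whose bonds change. On the right it sits on that atom as a ring substituent, with C6 and C9 as ring neighbours.

Reactants and products keep the structures optimised at B3LYP-D3(BJ)/def2-SVP, where their harmonic frequencies are computed as well; a reaction energy is, for both members, the difference between the separate, relaxed molecules of the two sides, left-hand side subtracted from right-hand side; lower means more negative or less positive, and a lower member is named only where the two differ by more than 1.0 kcal/mol; what is compared throughout is the reaction energy at B3LYP-D3(BJ)/def2-SVP in the gas phase; a molecule's zero-point-corrected energy takes in, beside the electronic energy, the energy that its harmonic vibrations keep at absolute zero.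

In electronic energy the reaction energy of the trifluoromethyl member is -70.1 kcal/mol and that of the methyl member -65.7 kcal/mol: the trifluoromethyl member is lower in reaction energy by 4.4 kcal/mol.

The trifluoromethyl member's reaction energy in the zero-point-corrected energy amounts to -63.8 kcal/mol, the methyl member's to -59.1 kcal/mol: a difference of 4.7 kcal/mol, and the trifluoromethyl member lies lower.

The methyl member's reaction energy less the trifluoromethyl member's equals the energy of an exchange on paper, in which the methyl member's reaction runs forwards and the trifluoromethyl member's backwards.

Between electronic energy and the zero-point-corrected energy the shifts in reaction energy are +6.3 kcal/mol for the trifluoromethyl member, +6.6 kcal/mol for the methyl member: the difference goes from +4.4 kcal/mol to +4.7 kcal/mol, a change of 0.3 kcal/mol.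

The count for this class covers 381 pairs built from 354 reactions: the median sizes are 5.2 kcal/mol for the shift of a reaction energy and 0.3 kcal/mol for the change of a difference; in eight pairs out of ten the change stays at 0.6 kcal/mol or less; of 298 pairs with a lower member in electronic energy, that member is still the lower in the zero-point-corrected energy in 289, the other one in none, and the call is too close in 9; that count includes this pair.

On a further pair from this class, estimate the difference in the zero-point-corrected energy by the one in electronic energy; eight times out of ten the two lie within 0.6 kcal/mol; the lower member stays the lower in 289 of 298 pairs that can be ranked; for a single reaction energy the median shift is 5.2 kcal/mol, two times the difference's 0.3 kcal/mol or more; agreement between the two settings is counted; the accuracy of the harmonic treatment is a separate matter.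

For this pair the rule is off by 0.3 kcal/mol, a miss within the 0.6 kcal/mol that covers eight pairs in ten; in electronic energy as in the zero-point-corrected energy, the lower reaction energy belongs to the trifluoromethyl member.

How often such an estimate holds was counted on some computed cases of the class; for further cases it may hold less often.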